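`CC[N+:2](=[CH2:3])[O-:9].COc1cccc([C:4]#[CH:1])c1`

C3-C1 and O9-C4 are the two bonds that have to be made in `CC[N+:2](=[CH2:3])[O-:9].COc1cccc([C:4]#[CH:1])c1>>CC[N:2]1[CH2:3][CH:1]=[C:4](c2cccc(OC)c2)[O:9]1`, and none has to be broken outright. C3-N2 drops to a single bond, C1-C4 drops to a double bond, and a ring of five atoms closes through N2, C3, C1, C4 and O9. The reaction as drawn is that of the 3-methoxyphenyl member, with `[CH:1]#[C:4]c1cccc(OC)c1` as one reactant. In the dimethoxymethyl member `[CH:1]#[C:4]C(OC)OC` takes its place, and the other reactant, `[CH2:3]=[N+:2]([O-:9])CC`, stays as it was. The one change is the group on C4, an atom that gains a bond in this step: O9-C4 closes there, while C3-C1 closes on the neighbouring carbon. One member has a benzene ring attached to C4, with a methoxy group at the meta position; the other has a saturated carbon there, bearing two methoxy groups and a hydrogen.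

How high is the barrier with each group on C4? What does the transition state look like at O9-C4, the bond that closes on the substituted carbon, and then at C3-C1, one atom away? Where does each step end?

For the energies that now come, unless the sentence names something else, read every energy as electronic energy at ωB97M-V/def2-TZVP on geometries from B3LYP-D3(BJ)/def2-SVP in the gas phase and every barrier as measured from the separated molecules. The calculation finds that from the dimethoxymethyl member to the 3-methoxyphenyl member the barrier in electronic energy above the separated molecules at ωB97M-V/def2-TZVP//B3LYP-D3(BJ)/def2-SVP in the gas phase goes up by 1.4 kcal/mol, from 11.0 kcal/mol to 12.4 kcal/mol.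

The transition states come next, and the bond orders are of Wiberg's kind, in the IAO basis and the charges are IAO charges, at B3LYP-D3(BJ)/def2-SVP. Taking O9-C4 and C3-C1 in turn, the question at each is how much of its change in bond order has been made at the saddle point, and what charge sits on the atoms it joins. Between the members, the two members are about the same in the mean share of their change in bond order that the two forming bonds have made, the charge on C3, the charge on O9, the charge on C1 and the charge on C4, all at the transition state. As for the position along the path, the transition state is early in both members. What differs is how evenly the bonds change: the synchronicity at the transition state of the 3-methoxyphenyl member, 0.78, is smaller than that at the transition state of the dimethoxymethyl member, 0.88.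

At the end of the step, with the ring closed, the reaction energy in electronic energy between the separate, relaxed molecules of the two sides at ωB97M-V/def2-TZVP//B3LYP-D3(BJ)/def2-SVP in the gas phase for the 3-methoxyphenyl member, -51.0 kcal/mol, is higher than that for the dimethoxymethyl member, -52.5 kcal/mol. The pair can also be read on the method that supplied the geometries, where the barrier in electronic energy above the separated molecules at B3LYP-D3(BJ)/def2-SVP in the gas phase for the 3-methoxyphenyl member, 6.9 kcal/mol, is higher than that for the dimethoxymethyl member, 5.4 kcal/mol.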